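The structures as drawn are `O(c1c(cc(F)cc1)[CH:1]=[O:7])Cc1nnn(Cc2ccccc2C)c1.C1N2C(=NN(c3ccccc3)[C:5]2)CC1.CO>>c1(cc(F)ccc1OCc1nnn(Cc2c(C)cccc2)c1)[C@@H:1]([O-:7])[c:5]1[n+](-c2ccccc2)nc2CCCn12.CO`. In the substrate, C1 is an aldehyde carbon, double-bonded to O7, carrying one hydrogen and joined to a benzene ring. That ring bears a fluorine and, on the carbon next to the one holding C1, an ether oxygen that links it through a methylene group to a triazole. In the phenyltriazolylidene, C5 has two neighbours, both nitrogen: one bears the phenyl group, and the other also belongs to the fused ring. The methanol stands on both sides as drawn.

The step is an addition of an N-heterocyclic carbene to an aldehyde, with methanol beside the oxygen.

Which bonds change? C1-C5 forms, and C1-O7 becomes a single bond. In the product, C1 holds hydrogen, O7, C5 and the benzene ring. O7 carries a formal negative charge, and the nitrogen bearing the phenyl group carries a formal positive one.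

How long is the new bond at the transition state, and how far has each bond changed there? In what comes next, GFN2-xTB gave the bond orders, of Wiberg's kind. The computation finds C1-C5 at 2.17 Å at the saddle, with a bond order of 0.32 for C1-C5.

What of the carbon-oxygen bond, drawn double in the reactant and single in the product? The saddle point has a bond order of 1.64 for C1-O7 in the transition structure.

What does the new bond look like in the product? The computed structure has C1-C5 of length 1.54 Å in the path's last minimum.

What is the barrier, and where does the step finish in energy? The origin of geometries and energies is OrbMol v2, a neural network potential. The potential approximates ωB97M-V/def2-TZVPD. Every electronic energy holds a correction from a small network taught on related steps at the potential's target DFT level. For the energies, the zero is the minimum on the reactant side, with gas-phase free energy (1 atm, 298 K, low modes after Grimme); in that minimum the molecules form a single complex. The step faces an activation barrier of 3.8 kcal/mol. It comes with a reaction energy of -4.9 kcal/mol between the two end minima, where the products remain together as one complex. The barrier counts from one conformer and arrangement of the partners, and a lower one may exist. A hydrogen bond that is not drawn joins a hydroxyl hydrogen of the methanol to O7 at all three points. In one direction, forward or back, the barrier is near the error of the method. The correction enters the electronic energy only, and the thermal terms are the potential's own.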